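Let us look first at what sits on the reacting atoms in `CC(=O)[CH:6]=[N+:8]=[N-:1].CO[C:4]#[C:3]C>>CO[C:4]1=[C:3](C)[N:1]=[N:8][C@@H:6]1C(C)=O`. C6 carries an acetyl group and one hydrogen, and it is joined through N8 to the terminal N1. On the other partner, C4 carries a methoxy group and C3 carries a methyl group, and a triple bond joins the two. We draw two new bonds, C6-C4 and N1-C3, so a ring of five atoms closes with N1 and N8 as neighbours. C6-N8 drops to a single bond, and C4-C3 stays in the ring as a double bond.

The step drawn here, read from left to right, is a 1,3-dipolar cycloaddition of a diazo compound to an alkyne.

What would someone holding only these structures say? The forecaster reasoned that the acetyl group on C6 would withdraw electron density from the dipole. It reasoned that the methoxy group on C4 would donate into the triple bond and would leave C3 electron-rich and C4 electron-poor. The forecaster judged that C6 would be the nucleophilic end of the dipole and that joining it to C4 would be the matched sense of addition. The forecaster concluded that the partners should complement each other well, and that an alkyne with small substituents should still demand a tight and distorted geometry. The forecaster also expected the step to release energy, with two new sigma bonds replacing one pi bond of the alkyne and one pi component of the diazo unit. It reasoned that losing the high-energy diazo function would count for a great deal.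

Before any energy goes on the board, we fix the setting, unless another is named: electronic energy, ωB97M-V/def2-TZVP//B3LYP-D3(BJ)/def2-SVP, the gas phase, with a barrier measured from the separated molecules. For the saddle point, the calculation finds a barrier of 20.0 kcal/mol at ωB97M-V/def2-TZVP//B3LYP-D3(BJ)/def2-SVP in the gas phase, in electronic energy, above the separated molecules. The blind forecast of 17.0 kcal/mol for the barrier in electronic energy above the separated molecules at ωB97M-V/def2-TZVP//B3LYP-D3(BJ)/def2-SVP in the gas phase came out 3.0 kcal/mol too low.

Now we vary only the level. The barrier in electronic energy above the separated molecules in the gas phase, always with the saddle point and the minima on both sides as optimised at B3LYP-D3(BJ)/def2-SVP, comes to 15.9 kcal/mol at B3LYP-D3(BJ)/def2-SVP, 22.3 kcal/mol at M06-2X/def2-TZVP, 18.4 kcal/mol at PBE0-D3(BJ)/def2-TZVP, 20.9 kcal/mol at ωB97X-D/6-311+G(d,p) and 20.0 kcal/mol at ωB97M-V/def2-TZVP. We take each one against the level of the geometry. In electronic energy in the gas phase, the change from B3LYP-D3(BJ)/def2-SVP to M06-2X/def2-TZVP//B3LYP-D3(BJ)/def2-SVP raises the barrier, counted from the separated molecules, by 6.4 kcal/mol. Next on our list, in electronic energy in the gas phase, the change from B3LYP-D3(BJ)/def2-SVP to PBE0-D3(BJ)/def2-TZVP//B3LYP-D3(BJ)/def2-SVP raises the barrier, counted from the separated molecules, by 2.5 kcal/mol. Then, in electronic energy in the gas phase, the change from B3LYP-D3(BJ)/def2-SVP to ωB97X-D/6-311+G(d,p)//B3LYP-D3(BJ)/def2-SVP raises the barrier, counted from the separated molecules, by 5.0 kcal/mol.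

Last among the variations come the continuum media. At B3LYP-D3(BJ)/def2-SVP, in electronic energy, a conductor-like polarizable continuum model of toluene in place of the gas phase raises the barrier, counted from the separated molecules, by 1.4 kcal/mol. Alongside that, at B3LYP-D3(BJ)/def2-SVP, in electronic energy, the SMD (solvation model based on density) continuum model of toluene in place of the gas phase raises the barrier, counted from the separated molecules, by 1.1 kcal/mol. We turn to the other solvent, where at B3LYP-D3(BJ)/def2-SVP, in electronic energy, a conductor-like polarizable continuum model of acetonitrile in place of the gas phase raises the barrier, counted from the separated molecules, by 2.6 kcal/mol. With its second model, at B3LYP-D3(BJ)/def2-SVP, in electronic energy, the SMD (solvation model based on density) continuum model of acetonitrile in place of the gas phase raises the barrier, counted from the separated molecules, by 1.9 kcal/mol.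

Where does the step lead? We arrive at a reaction energy of -46.8 kcal/mol at ωB97M-V/def2-TZVP//B3LYP-D3(BJ)/def2-SVP in the gas phase, in electronic energy, between the minima at the two ends of the path. We note a reaction energy of -42.0 kcal/mol at B3LYP-D3(BJ)/def2-SVP in the gas phase, in electronic energy, between the minima at the two ends of the path. We add a reaction energy of -55.4 kcal/mol at ωB97M-V/def2-TZVP//B3LYP-D3(BJ)/def2-SVP in the gas phase, in electronic energy, between the separate, relaxed molecules of the two sides. The blind forecast of -47.0 kcal/mol for the reaction energy in electronic energy between the separate, relaxed molecules of the two sides at ωB97M-V/def2-TZVP//B3LYP-D3(BJ)/def2-SVP in the gas phase came out 8.4 kcal/mol too high.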